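The forecaster thought of the alkyne first: two cyano groups on a triple bond should pull hard on its electrons. The reaction on the page is `Clc1cccc([N:3]=[N+:9]=[N-:8])c1.N#C[C:6]#[C:1]C#N>>N#C[c:6]1[n:3](-c2cccc(Cl)c2)[n:9][n:8][c:1]1C#N`. The step drawn here, read from left to right, is a 1,3-dipolar cycloaddition of an azide to an alkyne. Partner A is `[N-:8]=[N+:9]=[N:3]c1cccc(Cl)c1`, which bears N3, N8 and N9, and partner B is `N#C[C:6]#[C:1]C#N`, which bears C1 and C6. In partner A the chain runs from N3, which carries the aryl ring, through N9, with its formal plus charge, to N8, the free end with the formal minus charge. The ring carries a chlorine meta to that chain. In partner B, C1 and C6 are joined by the triple bond, and each carries one cyano group. Two bonds form, N3-C6 and N8-C1. The product `N#Cc1nnn(-c2cccc(Cl)c2)c1C#N` holds a five-membered ring of three nitrogens and two carbons, with both cyano groups kept.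

The forecaster reasoned that such an alkyne would be an exceptionally good acceptor for the filled pi system of the azide. It judged that the chlorine would change the azide only slightly. That pairing should bring the barrier well below what an alkyne without such groups would give. Because the alkyne is symmetric, any difference between the two new bonds should come from the two ends of the azide. The forecaster reasoned that the effects at N3 and N8 would nearly cancel. It expected N8-C1 to come out slightly shorter than N3-C6. A low barrier and a strongly exothermic outcome should give a transition state that looks like the reactants and lies early on the path.

That is as far as the drawing goes. Now the calculation. Energies are given in electronic energy at ωB97M-V/def2-TZVP//B3LYP-D3(BJ)/def2-SVP in the gas phase and a barrier is counted from the complex of the two partners, unless something else is named. For this step it gives a barrier of 20.3 kcal/mol above the complex of the two partners, in electronic energy at ωB97M-V/def2-TZVP//B3LYP-D3(BJ)/def2-SVP in the gas phase. The blind forecast of 13.0 kcal/mol for the barrier in electronic energy above the complex of the two partners at ωB97M-V/def2-TZVP//B3LYP-D3(BJ)/def2-SVP in the gas phase proved 7.3 kcal/mol too low. The step as a whole carries a reaction energy that comes to -66.8 kcal/mol between the minima at the two ends of the path, in electronic energy at ωB97M-V/def2-TZVP//B3LYP-D3(BJ)/def2-SVP in the gas phase.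

Next come the two forming bonds. The optimised structure has N3-C6 measuring 2.13 Å at the transition state. The forecast of 2.24 Å for N3-C6 proved 0.11 Å too long, which counts as a hit. The other forming bond shows N8-C1 measuring 2.15 Å. The forecast of 2.18 Å for N8-C1 proved 0.03 Å too long, which counts as a hit. The finished ring has N3-C6 measuring 1.37 Å at the product end of the path and N8-C1 measuring 1.36 Å.

Lengths are one measure, and bond orders and charges are another. The charges are IAO charges and the bond orders are of Wiberg's kind, in the IAO basis, at B3LYP-D3(BJ)/def2-SVP. The two new bonds show an N3-C6 bond order of 0.29 at the transition state and an N8-C1 bond order of 0.30. Inside the growing ring the calculation has an N9-N8 bond order of 2.15 and a C6-C1 bond order of 2.22. Charge moves between the partners as well. Partner A has given up 0.15 e of charge at the transition state, and partner B has taken up 0.15 e of charge at the transition state. N3 carries -0.25 e on N3 at the reactant end of the path and -0.14 e on N3 at the transition state. N8 carries -0.16 e on N8 at the reactant end of the path and -0.10 e on N8 at the transition state.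

How far have the new bonds come? N3-C6 stands at 24% of its change in bond order, and N8-C1 stands at 23% of its change in bond order. On average the two forming bonds stand at 23% of their change in bond order. The step has a synchronicity of 0.98 at the transition state. Along the path the bonds change in one stage, and along the path N8-C1 and N3-C6 change together. As to the place of the saddle point on the path, the blind forecast that the transition state would be early holds: the transition state is early.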